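What is the barrier of this step, and which numbers can one saddle point carry under that name?

The ring of atoms in which the bonds change is read from the reaction as drawn: `COC(=O)C[N+:2](=[CH2:4])[O-:3].Fc1cc(F)cc([C:5]#[N:8])c1>>COC(=O)C[N:2]1[CH2:4][N:8]=[C:5](c2cc(F)cc(F)c2)[O:3]1`. It holds five atoms: C4, N2 and O3 from the nitrone, C5 and N8 from the cyano group. As drawn, from left to right, this step is a 1,3-dipolar cycloaddition of a nitrone to a cyano group. Two bonds form, C4-N8 and O3-C5, and these close the ring. C4-N2 drops to a single bond. N8-C5 is drawn triple on the left and double on the right.

How high does the saddle point stand above the starting molecules? How does that height move from one kind of energy to the next? And where does the step end?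

Here the level is ωB97M-V/def2-TZVP//B3LYP-D3(BJ)/def2-SVP in the gas phase, energies are told in electronic energy and a barrier is measured from the separated molecules, save where something else is named. On that footing the calculation finds an 8.9 kcal/mol barrier at ωB97M-V/def2-TZVP//B3LYP-D3(BJ)/def2-SVP in the gas phase, in electronic energy, above the separated molecules. Zero-point energy is the first term to enter, and the climb then comes to a 10.5 kcal/mol barrier at ωB97M-V/def2-TZVP//B3LYP-D3(BJ)/def2-SVP in the gas phase, in electronic energy with zero-point energy, above the separated molecules. Going from electronic energy to electronic energy with zero-point energy at B3LYP-D3(BJ)/def2-SVP in the gas phase raises the barrier, counted from the separated molecules, by 1.6 kcal/mol. Enthalpy is the next kind, with a 10.0 kcal/mol barrier at ωB97M-V/def2-TZVP//B3LYP-D3(BJ)/def2-SVP in the gas phase, in enthalpy, above the separated molecules.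

The next kind is the quantity that enters the rate expression of transition-state theory: the thermodynamic potential at fixed temperature and pressure, taken as a difference between the saddle point and the molecules that reach it, each in a chosen standard state. In the harmonic treatment the calculation arrives at a 23.4 kcal/mol barrier at ωB97M-V/def2-TZVP//B3LYP-D3(BJ)/def2-SVP in the gas phase, in free energy (harmonic, 1 atm), above the separated molecules. Going from electronic energy to free energy (harmonic, 1 atm) at B3LYP-D3(BJ)/def2-SVP in the gas phase raises the barrier, counted from the separated molecules, by 14.5 kcal/mol.

The low modes are the next choice, and their treatment after Grimme yields a 24.6 kcal/mol barrier at ωB97M-V/def2-TZVP//B3LYP-D3(BJ)/def2-SVP in the gas phase, in free energy (low modes after Grimme, 1 atm), above the separated molecules. Going from electronic energy to free energy (low modes after Grimme, 1 atm) at B3LYP-D3(BJ)/def2-SVP in the gas phase raises the barrier, counted from the separated molecules, by 15.7 kcal/mol.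

The standard state is the last choice. Moving to the molar state, the harmonic free energy stands at a 21.5 kcal/mol barrier at ωB97M-V/def2-TZVP//B3LYP-D3(BJ)/def2-SVP in the gas phase, in free energy (harmonic, 1 M), above the separated molecules. Going from electronic energy to free energy (harmonic, 1 M) at B3LYP-D3(BJ)/def2-SVP in the gas phase raises the barrier, counted from the separated molecules, by 12.6 kcal/mol. The low-mode treatment on that same molar state comes to a 22.7 kcal/mol barrier at ωB97M-V/def2-TZVP//B3LYP-D3(BJ)/def2-SVP in the gas phase, in free energy (low modes after Grimme, 1 M), above the separated molecules. Going from electronic energy to free energy (low modes after Grimme, 1 M) at B3LYP-D3(BJ)/def2-SVP in the gas phase raises the barrier, counted from the separated molecules, by 13.8 kcal/mol.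

Where does the step lead? The step shows a reaction energy of -25.5 kcal/mol at ωB97M-V/def2-TZVP//B3LYP-D3(BJ)/def2-SVP in the gas phase, in electronic energy, between the minima at the two ends of the path. The path has a reaction energy of -22.1 kcal/mol at B3LYP-D3(BJ)/def2-SVP in the gas phase, in electronic energy, between the minima at the two ends of the path.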